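I look at the drawing: `C/[N+:4]([CH2-:3])=[CH:1]/[C:6](C)=O.C/[CH:7]=[CH:8]\CO>>C[N:4]1[CH2:3][C@@H:8](CO)[C@@H:7](C)[C@H:1]1[C:6](C)=O`. C1 carries an acetyl group and is double-bonded to N4. N4 carries a methyl group and the methylene end C3, which bears the formal negative charge. C7 carries a methyl group. C8 carries a hydroxymethyl group. C7 and C8 share the double bond of the alkene. On the way to the product C1-C7 forms and C3-C8 forms. The product as drawn holds a five-membered ring with one nitrogen.

As drawn, from left to right, this step is a 1,3-dipolar cycloaddition of an azomethine ylide to an alkene.

Now the forecaster's view of the structures. The forecaster pictured C3 as a strongly nucleophilic end. The forecaster reasoned that neither alkene substituent would lower the frontier orbital much. The forecaster judged that the electronic match between the partners would be only modest. The forecaster reasoned that bringing C7 toward the acetyl-bearing C1 would add further cost. The forecaster reasoned that two new sigma bonds would replace two pi bonds and that this would be strongly downhill. The forecaster thought that the lost delocalization of the ylide would temper that.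

Now I need an energy. Energies are given in electronic energy at ωB97M-V/def2-TZVP//B3LYP-D3(BJ)/def2-SVP in the gas phase and a barrier is counted from the separated molecules, unless something else is named. How high is the saddle point? The calculation gives a barrier that comes to 2.1 kcal/mol above the separated molecules, in electronic energy at ωB97M-V/def2-TZVP//B3LYP-D3(BJ)/def2-SVP in the gas phase. The blind forecast of 16.0 kcal/mol for the barrier in electronic energy above the separated molecules at ωB97M-V/def2-TZVP//B3LYP-D3(BJ)/def2-SVP in the gas phase proved 13.9 kcal/mol too high.

I take the kinds of energy one at a time. I write down a barrier that comes to 4.1 kcal/mol above the separated molecules, in electronic energy with zero-point energy at ωB97M-V/def2-TZVP//B3LYP-D3(BJ)/def2-SVP in the gas phase. Then I find a barrier that comes to 3.0 kcal/mol above the separated molecules, in enthalpy at ωB97M-V/def2-TZVP//B3LYP-D3(BJ)/def2-SVP in the gas phase. The harmonic treatment brings a barrier that comes to 18.5 kcal/mol above the separated molecules, in free energy (harmonic, 1 atm) at ωB97M-V/def2-TZVP//B3LYP-D3(BJ)/def2-SVP in the gas phase. The treatment of the low modes brings a barrier that comes to 18.4 kcal/mol above the separated molecules, in free energy (low modes after Grimme, 1 atm) at ωB97M-V/def2-TZVP//B3LYP-D3(BJ)/def2-SVP in the gas phase.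

One choice remains. The standard state of a free energy for dissolved species is the reference concentration or pressure at which every species is counted. I change it and note a barrier that comes to 16.6 kcal/mol above the separated molecules, in free energy (harmonic, 1 M) at ωB97M-V/def2-TZVP//B3LYP-D3(BJ)/def2-SVP in the gas phase. With the low modes treated as well, I note a barrier that comes to 16.5 kcal/mol above the separated molecules, in free energy (low modes after Grimme, 1 M) at ωB97M-V/def2-TZVP//B3LYP-D3(BJ)/def2-SVP in the gas phase.

Now the starting point of the count. So far I have stood at the separated molecules. I move to the complex that the two partners form. The calculation has a barrier that comes to 13.5 kcal/mol above the complex of the two partners, in electronic energy at ωB97M-V/def2-TZVP//B3LYP-D3(BJ)/def2-SVP in the gas phase. From that same zero I also place a barrier that comes to 15.4 kcal/mol above the complex of the two partners, in free energy (low modes after Grimme, 1 atm) at ωB97M-V/def2-TZVP//B3LYP-D3(BJ)/def2-SVP in the gas phase.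

How far apart do the two zeros lie? Counted from the complex of the two partners the barrier in electronic energy at B3LYP-D3(BJ)/def2-SVP in the gas phase is 15.4 kcal/mol higher than counted from the separated molecules. One caution: in a basis of this size each partner borrows the other's basis functions once the two are close, which lowers the complex and the transition state by a few kcal/mol against the separated molecules (basis-set superposition).

Where does the step lead? The path ends with a reaction energy of -44.5 kcal/mol between the minima at the two ends of the path, in electronic energy at ωB97M-V/def2-TZVP//B3LYP-D3(BJ)/def2-SVP in the gas phase. The two sides show a reaction energy of -59.5 kcal/mol between the separate, relaxed molecules of the two sides, in electronic energy at ωB97M-V/def2-TZVP//B3LYP-D3(BJ)/def2-SVP in the gas phase. The blind forecast of -42.0 kcal/mol for the reaction energy in electronic energy between the separate, relaxed molecules of the two sides at ωB97M-V/def2-TZVP//B3LYP-D3(BJ)/def2-SVP in the gas phase proved 17.5 kcal/mol too high. I also note a reaction energy of -35.8 kcal/mol between the minima at the two ends of the path, in electronic energy at B3LYP-D3(BJ)/def2-SVP in the gas phase.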